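`CC(=O)OC[C:8]1=[C:3](C(F)(F)F)[C@H:5]2CC[C@@H:7]1[C:9]2=[O:6]`

You start with two bonds that have to break, C5-C9 and C7-C9, and you read them off this reaction: `CC(=O)OC[C:8]1=[C:3](C(F)(F)F)[C@H:5]2CC[C@@H:7]1[C:9]2=[O:6]>>CC(=O)OC[C:8]1=[CH:7]CC[CH:5]=[C:3]1C(F)(F)F.[C-:9]#[O+:6]`. As drawn, from left to right, this step is a cheletropic loss of carbon monoxide from a cyclic ketone to a diene.

What do you have on the left? A bridged bicyclic ketone: a six-membered carbon ring, spanned by a one-carbon bridge that is the carbonyl group. The bridge carbon is C9, O6 is its oxygen, and C9 is bonded to the two bridgehead carbons, C5 and C7. Each bridgehead carries one hydrogen and one methylene of a two-carbon chain. On the other side of the ring, C3-C8 is drawn as the double bond. C3 is bonded to C5 and bears the trifluoromethyl group; C8 is bonded to C7 and bears a methylene group that holds the acetate ester through its oxygen.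

And on the right? Two separate molecules. One is carbon monoxide, made of C9 and O6, and C9-O6 rises to a triple bond. The other is the diene, the six-membered ring with its bridge gone. Is any bond new between atoms that were apart? None is. Which bonds of the ring change as drawn? C5-C3 rises to a double bond, C8-C7 rises to a double bond, and C3-C8 drops to a single bond. C5 and C7, drawn as stereocentres on the left, are alkene carbons on the right, each still with its one hydrogen.

The comparison is of electronic energies in the gas phase; one set of geometries, optimised at B3LYP-D3(BJ)/def2-SVP, serves both levels; reaction energies are differences between the separate, relaxed molecules of the two sides. The reaction energy of this step is 5.2 kcal/mol at M06-2X/def2-TZVP, 8.0 kcal/mol at ωB97M-V/def2-TZVP; that is a shift of +2.8 kcal/mol. Among the 454 steps counted for this class, the shift has a median of +1.8 kcal/mol, eight of ten from +1.0 kcal/mol to +2.6 kcal/mol; this step is among those counted and lies over that span. As to a further step of the class, add 1.8 kcal/mol to its reaction energy at M06-2X/def2-TZVP to estimate the one at ωB97M-V/def2-TZVP, allowing 0.8 kcal/mol (how far the span above reaches from its median); the margin tells how well the one level can stand in for the other in this class, not how accurate either is. Applied to this step, the rule turns 5.2 kcal/mol into 7.0 kcal/mol (plus 1.8 kcal/mol); at ωB97M-V/def2-TZVP the calculation gives 8.0 kcal/mol; the difference, 1.0 kcal/mol, is outside the margin.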